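A: Take `CC1(C)C[CH-:9][C:1](=[CH2:3])[N+:7]1(C)C>>CC(C)(C[CH:9]=[C:1]=[CH2:3])[N:7](C)C`. No bond forms here: N7-C1 breaks and C9-C1 rises to a double bond.

B: What does that do to the five-membered ring of the reactant?

A: The ring opens at N7. That atom stays bound to its two methyl groups and to the ring carbon that bears two further methyl groups. C1 parts from the nitrogen and ends with two double bonds, one to C9 and one to C3.

B: And the formal charges?

A: The reactant has a positive formal charge on N7 and a negative one on C9. The product carries neither.

B: Where was the path located?

A: The saddle point and the minima on both sides were optimised at B3LYP-D3(BJ)/def2-SVP, and every other level here is a single point on those structures.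

B: Then three things are open. How high is the barrier at that level? How far does the number differ at the other two levels? And what do the three levels give for the reaction energy?

A: Start with the barrier. Unless something else is named, an energy here is an electronic energy at B3LYP-D3(BJ)/def2-SVP in the gas phase, and a barrier is counted from the minimum at the reactant end of the path. For this ring opening, the calculation gives a barrier of 1.8 kcal/mol in electronic energy above the minimum at the reactant end of the path at B3LYP-D3(BJ)/def2-SVP in the gas phase.

B: What does B3LYP/def2-SVP give?

A: That single point comes to a barrier of 1.4 kcal/mol in electronic energy above the minimum at the reactant end of the path at B3LYP/def2-SVP//B3LYP-D3(BJ)/def2-SVP in the gas phase.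

B: And M06-2X/def2-TZVP?

A: Here the ring opening has a barrier of 3.7 kcal/mol in electronic energy above the minimum at the reactant end of the path at M06-2X/def2-TZVP//B3LYP-D3(BJ)/def2-SVP in the gas phase.

B: Now the two ends of the path. What separates the ring from the open chain?

A: The step has a -20.4 kcal/mol reaction energy in electronic energy between the minima at the two ends of the path at B3LYP-D3(BJ)/def2-SVP in the gas phase. Next comes a -23.9 kcal/mol reaction energy in electronic energy between the minima at the two ends of the path at B3LYP/def2-SVP//B3LYP-D3(BJ)/def2-SVP in the gas phase. The remaining single point yields a -18.0 kcal/mol reaction energy in electronic energy between the minima at the two ends of the path at M06-2X/def2-TZVP//B3LYP-D3(BJ)/def2-SVP in the gas phase.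

B: Back to the saddle point, then, and to the shifts. What does the dispersion term do to the barrier?

A: At B3LYP-D3(BJ)/def2-SVP, in electronic energy, the D3(BJ) dispersion term moves the barrier, counted from the minimum at the reactant end of the path, by 0.3 kcal/mol, which counts as about the same.

B: And the shift for the last level, the one with the other basis set?

A: Set against B3LYP-D3(BJ)/def2-SVP, M06-2X/def2-TZVP//B3LYP-D3(BJ)/def2-SVP raises the barrier, counted from the minimum at the reactant end of the path, by 1.9 kcal/mol, both in electronic energy in the gas phase.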